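`CC[C:8]#[N+:1][O-:5].CS[CH:3]=[CH2:4]>>CC[C:8]1=[N:1][O:5][CH2:4][C@@H:3]1SC`

`FC(F)(F)[C:8]#[N+:1][O-:5].CS[CH:3]=[CH2:4]>>CS[C@H:3]1[C:8](C(F)(F)F)=[N:1][O:5][CH2:4]1`

One class holds both reactions shown: taken from left to right as drawn, either one is a 1,3-dipolar cycloaddition of a nitrile oxide to an alkene.

One group is the single change between the two drawings: the ethyl member carries an ethyl group where the trifluoromethyl member carries a trifluoromethyl group. In each member the left-hand side holds two separate molecules. One is a nitrile oxide, with C8 triple-bonded to N1 and N1 bonded to O5, a positive formal charge on N1 and a negative one on O5. The other is an alkene with the double bond C3-C4, a methylsulfanyl group on C3 and a methylene end at C4. The right-hand side of each member holds one molecule, with a ring of five atoms running C8, N1, O5, C4, C3 and back to C8. For both members, two bonds are new on that side: C8-C3 and O5-C4. C3-C4 drops to a single bond. C8-N1 is triple on the left-hand side and double on the right-hand side. The formal charges on N1 and O5 are gone. The changed group is bonded directly to C8 on both sides, through one of its carbons. C8 is itself an atom whose bonds change: on the left-hand side it is the carbon end of the nitrile oxide, and on the right-hand side it is a ring atom, with the group outside the ring.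

Either member's reaction energy is a difference between the separate, relaxed molecules of the two sides: right-hand side less left-hand side; the structures of reactants and products were optimised once, in the gas phase, and both media use them; the level B3LYP-D3(BJ)/def2-SVP and electronic energy are common to the four reaction energies; lower means further towards the negative; at 1.0 kcal/mol or less apart, two reaction energies are too close to call.

For the reaction energy in the gas phase the calculation returns -42.1 kcal/mol for the ethyl member and -47.8 kcal/mol for the trifluoromethyl member; the difference comes to 5.7 kcal/mol, and the lower value belongs to the trifluoromethyl member.

The reaction energies in a conductor-like polarizable continuum model of toluene are -41.6 kcal/mol (the ethyl member) and -48.5 kcal/mol (the trifluoromethyl member), so that the trifluoromethyl member lies 6.9 kcal/mol lower.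

Subtracting the ethyl member's reaction energy from the trifluoromethyl member's gives the energy of a formal exchange: the trifluoromethyl member's reaction forwards, the ethyl member's backwards.

From the gas phase to the conductor-like model of toluene, +0.5 kcal/mol is the shift of the ethyl member's reaction energy and -0.7 kcal/mol that of the trifluoromethyl member's; the difference between the two changes by 1.2 kcal/mol, from -5.7 kcal/mol to -6.9 kcal/mol.

Within the class (865 counted pairs from 961 reactions), a reaction energy shifts by 0.4 kcal/mol in the median, a difference by 0.3 kcal/mol (sizes only); eight in ten differences change by 0.7 kcal/mol at most; a lower member is named in the gas phase in 624 pairs; in the conductor-like model of toluene that member stays lower in 589, gives way in none, and the call is too close in 35; this pair was itself counted.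

If a further pair from the class is to be judged, take the difference in the conductor-like model of toluene to be its value in the gas phase: within 0.7 kcal/mol of that value eight times out of ten; of the 624 ranked pairs the ranking survives in 589; one reaction energy alone shifts by 0.4 kcal/mol in the median, more than the 0.3 kcal/mol of a difference but short of double; the counts compare one setting with the other and give no verdict on the continuum model.

This pair's own difference changes by 1.2 kcal/mol between the two settings, outside the rule's 0.7 kcal/mol; the trifluoromethyl member stays the lower member, in the gas phase and in the conductor-like model of toluene.

How often such an estimate holds was counted on some computed cases of the class; for further cases it may hold less often.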